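In the step `CCC[C:9]1=[C:7](C(=O)OC)[C:3](=[O:1])[C:4](=[O:6])[N:8]1C>>CCC/[C:9]([C:7](C(=O)OC)=[C:3]=[O:1])=[N:8]\C.[C-:4]#[O+:6]`, which bonds have to be made and broken, and what does each reacting atom bear on either side?

The step drawn here, read from left to right, is a loss of carbon monoxide from a pyrrole-2,3-dione to an imidoylketene.

N8-C4 and C4-C3 are the two bonds that have to break. No pair of atoms that is unbonded in the reactant becomes bonded, so what is made is added bond order between atoms that are joined from the start: N8-C9, C3-C7 and C4-O6.

The reactant is a five-membered ring of N8, C9, C7, C3 and C4. N8 bears a methyl group and has single bonds to C9 and C4. C9 bears a propyl group and has a double bond to C7. C7 bears the methyl ester group and has a single bond to C3. C3 carries O1 as a carbonyl oxygen and C4 carries O6 in the same way, so two carbonyl carbons stand next to each other in the ring, with C4 between C3 and N8. The propyl, methyl and ester groups take part in none of the bond changes as drawn, and no hydrogen moves.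

One molecule gives two. C4 and O6 leave the ring as carbon monoxide, drawn with a triple bond between them, a formal negative charge on C4 and a formal positive charge on O6. The other product is an open chain: N8-C9 rises to a double bond, C7-C9 drops to a single bond, and C3-C7 rises to a double bond, which gives the ketene unit of C7, C3 and O1.

Counted from the reactant at its lowest located minimum: electronic energies, gas phase, geometries from B3LYP-D3(BJ)/def2-SVP throughout. This step's barrier reads 48.4 kcal/mol at B3LYP-D3(BJ)/def2-SVP and 43.2 kcal/mol at B3LYP-D3(BJ)/def2-TZVP, a move by -5.2 kcal/mol. For that change the class's median is -4.9 kcal/mol over 84 steps computed alike; eight of ten lie between -5.8 kcal/mol and -4.6 kcal/mol; this step lies inside that span. What to allow for on a next step of this class computed alike: 0.9 kcal/mol around the barrier at B3LYP-D3(BJ)/def2-SVP with the class's median added, as in eight of ten or more of these steps. For this step the sum is 43.5 kcal/mol and the barrier at B3LYP-D3(BJ)/def2-TZVP 43.2 kcal/mol: 0.3 kcal/mol apart, within the allowance.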